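`C[N:2]=[N+:3]=[N-:7].C1C[CH:5]=[C:6](C2OCCO2)C1`

Let us begin with what stays the same in both reactions. The partner is one molecule, `[CH:5]1=[C:6](C2OCCO2)CCC1`, a five-membered carbon ring with a double bond between C5 and C6 and a dioxolane ring carried on C6. The azide chain stays too: N2 is bonded to N3, and N3 to N7. We put the methyl case on the board, `C[N:2]=[N+:3]=[N-:7].C1C[CH:5]=[C:6](C2OCCO2)C1>>C[N:2]1[N:3]=[N:7][C@@H:5]2CCC[C@:6]12C1OCCO1`. Two bonds form in the same step, N2-C6 and N7-C5, and a five-membered ring closes.

Now the one change. We replace the methyl group of `C[N:2]=[N+:3]=[N-:7]` by the cyanomethyl group of `N#CC[N:2]=[N+:3]=[N-:7]`. This group stands on N2, an atom that gains a bond, with a methylene carbon between N2 and the cyano group. What do we want to know? How high does each barrier come out? Does anything differ at N2-C6, the new bond at the changed atom? And what happens at N7, at the other end of the chain?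

For the energies, unless something else is named, an energy here is an electronic energy at ωB97M-V/def2-TZVP on geometries from B3LYP-D3(BJ)/def2-SVP in the gas phase and a barrier is counted from the separated molecules. On the barrier itself, going from the cyanomethyl member to the methyl member raises the barrier in electronic energy above the separated molecules at ωB97M-V/def2-TZVP//B3LYP-D3(BJ)/def2-SVP in the gas phase by 4.3 kcal/mol, from 13.0 kcal/mol to 17.3 kcal/mol.

We turn to the two transition states, and we need one convention for that: the charges are IAO charges and the bond orders are of Wiberg's kind, in the IAO basis, at B3LYP-D3(BJ)/def2-SVP. Where do these saddle points sit on the path? The transition state is early in both members. The two new bonds and the atoms N2 and C5 come in a single comparison: the two members are about the same in the mean share of their change in bond order that the two forming bonds have made, the charge on N2, the charge on C5 and the synchronicity, all at the transition state.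

That leaves C6, the ring carbon that bears the dioxolane and partners N2 in the new bond. The charge on C6 at the transition state of the methyl member, 0.02 e, is more negative than that at the transition state of the cyanomethyl member, 0.05 e. N7 partners C5 in the other new bond. Here the calculation places -0.16 e on N7 at the transition state of the cyanomethyl member, beside -0.18 e on N7 at the transition state of the methyl member.

Where does the step end? Both products hold the new ring, with N2 bonded to C6 and N7 bonded to C5. The reaction energy in electronic energy between the separate, relaxed molecules of the two sides at ωB97M-V/def2-TZVP//B3LYP-D3(BJ)/def2-SVP in the gas phase for the methyl member, -37.3 kcal/mol, is higher than that for the cyanomethyl member, -40.5 kcal/mol.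

We close with the two barriers once more: the barrier in electronic energy above the separated molecules at B3LYP-D3(BJ)/def2-SVP in the gas phase for the methyl member, 10.7 kcal/mol, is higher than that for the cyanomethyl member, 5.5 kcal/mol.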